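`COc1cccc(CC[S@@H+:3][SiH2-:1])c1>>COc1cccc(CC[S:3][SiH3:1])c1`

`FC(F)CC[S@@H+:3][SiH2-:1]>>FC(F)CC[S:3][SiH3:1]`

Taken from left to right as drawn, each of the two reactions is a shift of a hydrogen from sulfur to silicon in the Lewis adduct of a silylene with a single thiol molecule, the second half of the insertion into the S-H bond, computed in the gas phase.

In the 3-methoxyphenyl member and the difluoromethyl member alike, the same three atoms react: S3 is bonded to Si1 and to H3, and a chain of two methylene groups links S3 to the remainder of the molecule. On the left-hand side of each reaction stands an adduct with separated formal charges: S3 carries the positive charge, Si1 the negative one, and Si1 bears two hydrogens of its own. On the right-hand side stands a neutral molecule with no formal charge on either atom: S3 bears no hydrogen, and Si1 bears three, the former H3 among them. The right-hand side has one bond that the left-hand side lacks, Si1-H3, and the S3-H3 bond of the left-hand side is gone. The changed group stands at the outer end of the chain. The 3-methoxyphenyl member carries there a benzene ring with a methoxy group on the ring carbon next but one to the point of attachment; the difluoromethyl member carries a single carbon with two fluorines and one hydrogen. This group stands on neither S3 nor Si1, nor next to either: on both sides of each reaction, two methylene carbons lie between it and S3.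

Lower means further towards the negative; at 1.0 kcal/mol or less apart, two reaction energies are too close to call; structures are not part of the comparison: reactants and products are those optimised at B3LYP-D3(BJ)/def2-SVP for both levels; the four reaction energies are electronic energies, computed for the gas phase; both reaction energies are defined alike: the difference between the reactant and the product, each at its lowest located minimum, with the left-hand side subtracted.

Taken at B3LYP/def2-SVP, the reaction energy is -41.7 kcal/mol in the 3-methoxyphenyl member's case and -44.7 kcal/mol in the difluoromethyl member's: a difference of 3.0 kcal/mol, and the difluoromethyl member lies lower.

For the reaction energy at B3LYP-D3(BJ)/def2-SVP the calculation returns -43.9 kcal/mol for the 3-methoxyphenyl member and -44.4 kcal/mol for the difluoromethyl member: a difference of 0.5 kcal/mol, too close to call.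

The difference, the difluoromethyl member's reaction energy less the 3-methoxyphenyl member's, is what a formal exchange would cost or give: the difluoromethyl member's reaction forwards together with the 3-methoxyphenyl member's backwards.

As the level changes, the 3-methoxyphenyl member's reaction energy shifts by -2.2 kcal/mol, the difluoromethyl member's by +0.3 kcal/mol; the difference reads -3.0 kcal/mol at B3LYP/def2-SVP and -0.5 kcal/mol at B3LYP-D3(BJ)/def2-SVP and so changes by 2.5 kcal/mol.

Within the class (123 counted pairs from 117 reactions), the median shift of a reaction energy is 0.8 kcal/mol in size, the median change of a difference 1.1 kcal/mol; eight in ten differences change by 2.2 kcal/mol or less; ranking is possible at B3LYP/def2-SVP for 53 pairs: at B3LYP-D3(BJ)/def2-SVP the ranking comes out the same in 26, opposite in 5, too close to call in 22; the pairs counted for the class include this pair.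

If a pair is a new one of this class, estimate the difference at B3LYP-D3(BJ)/def2-SVP by the one at B3LYP/def2-SVP; eight times out of ten the two lie within 2.2 kcal/mol; the ranking is kept in 26 of 53 ranked pairs; here the difference is no steadier than a single reaction energy, whose median shift is 0.8 kcal/mol against 1.1 kcal/mol; the 2.2 kcal/mol reflects how the differences scatter, not how accurate either level is.

Carried over unchanged, this pair's difference would be off by 2.5 kcal/mol, outside the 2.2 kcal/mol allowed; the difluoromethyl member lies lower at B3LYP/def2-SVP, while at B3LYP-D3(BJ)/def2-SVP no lower member can be named.

How often such an estimate holds was counted on some computed cases of the class; for further cases it may hold less often.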